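A: Across the step every bond stays in place, and start and end are drawn alike. The first is `[cH:7]1[c:5](c(N)c(F)c(c1)NCc1ccc(cc1)C(F)(F)F)[NH:4][C:1](=[O:3])[CH2:6]C(C)(C)C`, compound P.
B: The second is `C1C[C@H](CC[C@@H]1OC)NC([c:8]1n[nH]c[c:10]1[NH:13][C:11]([c:9]1cc2n(cccc2)n1)=[O:14])=O`, compound Q.
A: In each the step is a rotation around the bond from carbon to nitrogen of an N-aryl amide.
B: Both axes carry the same set: a carbonyl carbon, a nitrogen with its hydrogen, and an aromatic ring on that nitrogen.
A: The neighbours differ. In compound P, C1 holds C6, a methylene carrying a tert-butyl group, and N4 holds C5 of a benzene ring bearing amino, fluoro and benzylamino groups.
B: In compound Q, C11 holds C9 of a fused bicyclic ring with a nitrogen at the fusion, and N13 holds C10 of a pyrazole ring, with an amide on the adjacent C8.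
A: OrbMol v2 (a neural network potential) supplied the structures and energies.
B: Which atoms trade places in compound P?
A: In the first minimum H4 of compound P stands on the side of O3, and in the second minimum C5 does. At the saddle point H4 and C5 of compound P straddle the carbonyl plane and lean toward O3.
B: And the torsions?
A: At the saddle point the torsion O3-C1-N4-H4 of compound P comes to 70°; it is about -5° in the first minimum and about 170° in the second minimum. The torsion angle O3-C1-N4-C5 of compound P is about -170° in the first minimum, -51° in the transition state and about 10° in the second minimum.
B: What happens at the axis and its nitrogen?
A: C1-N4 of compound P is 1.38 Å in the first minimum, 1.47 Å at the saddle and 1.38 Å in the second minimum. In the first minimum the total of the bond angles around N4 of compound P is 358°, at the transition state about 330°, in the second minimum 356°.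
B: Does anything else move?
A: C6-C1 of compound P turns as well on the way. The twist about N4-C5 (zero when flat) of compound P reads about 80° in the transition structure, against about 75° in the first minimum and about 75° in the second minimum.
B: Now the energies.
A: Energies are gas-phase electronic energy, measured from the first minimum. The step meets a 17.3 kcal/mol barrier for compound P. A single starting conformer stands behind each barrier. The second minimum of compound P sits 3.5 kcal/mol above the first. That leaves a barrier of 13.8 kcal/mol for the way back of compound P.
B: Which atoms trade places in compound Q?
A: C10 and H13 of compound Q trade places: C10 is on the side of O14 in the first minimum, H13 in the second minimum. At the saddle point C10 and H13 of compound Q straddle the carbonyl plane and lean toward O14.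
B: And its torsions?
A: In the first minimum the dihedral angle O14-C11-N13-H13 of compound Q is about 180°, at the transition state 65°, in the second minimum about 5°. In the first minimum the torsion angle O14-C11-N13-C10 of compound Q is about 0°, at the transition state -64°, in the second minimum about -160°.
B: What happens at its axis and nitrogen?
A: In the first minimum C11-N13 of compound Q is 1.36 Å, at the transition state 1.43 Å, in the second minimum 1.37 Å. The angle sum at N13 of compound Q moves from 360° through about 340° in the transition state to 359°.
B: And the carbonyl?
A: At the transition state C11-O14 of compound Q comes to 1.20 Å; it is 1.22 Å in the first minimum and 1.22 Å in the second minimum. OrbMol v2 was fitted to ωB97M-V in def2-TZVPD.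
B: Does anything else move here?
A: The group joined through C11-C9 of compound Q turns as well. In the first minimum the tilt about C10-N13, counted from flat, of compound Q is about 5°, at the transition state about 35°, in the second minimum about 0°.
B: Its energies, then.
A: The step of compound Q ends 10.5 kcal/mol above its start. This climb faces a 23.3 kcal/mol barrier for compound Q. The balance is a barrier of 12.8 kcal/mol for the way back of compound Q.
B: Set the summits side by side.
A: Compound Q has the higher barrier, 6.0 kcal/mol above that of compound P. C11-C9 of compound Q goes from 1.49 Å in the first minimum to 1.48 Å at the saddle and to 1.49 Å in the second minimum. The molecules differ in more than the groups beside the axis. C1-C6 of compound P moves from 1.51 Å through 1.50 Å in the transition state to 1.51 Å. One way over the top was found in each molecule, and others may exist.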